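What exactly changes, atom by atom, when this open chain becomes a ring?

Let us begin with the drawing and the groups at each reacting atom: `COC[C:3]#[N+:2][CH-:1][C:8](OC)=[O:7]>>COC[c:3]1[n:2][cH:1][c:8](OC)[o:7]1`. The step drawn here, read from left to right, is a ring closure of a C-acyl nitrile ylide to an oxazole. On the left, C3 carries a methoxymethyl group and is triple-bonded to N2, which bears the formal positive charge. N2 is joined to C1, a carbon with one hydrogen and the formal negative charge. C1 carries the methyl ester group, whose carbonyl carbon is C8 and whose carbonyl oxygen is O7; the methoxy oxygen of that ester is a separate atom on C8.

The product is an oxazole, drawn with no formal charges: a five-membered ring of three carbons, one nitrogen and one oxygen. The one new bond is C3-O7, which joins the carbonyl oxygen to the methoxymethyl-bearing carbon and closes the ring. No bond is gone outright. C3-N2 drops to a double bond. C8-O7 drops to a single bond, and C1-C8 rises to a double bond. In the product, C3 stands between N2 and O7, and the former ester carbon C8 stands between C1 and O7 with its methoxy group.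

The geometries come from B3LYP-D3(BJ)/def2-SVP and stay the same at both levels; electronic energies in the gas phase are used throughout; a reaction energy is the difference between the reactant and the product, each at its lowest located minimum. This step's reaction energy is -18.9 kcal/mol at B3LYP-D3(BJ)/def2-SVP and -26.9 kcal/mol at ωB97M-V/def2-TZVP: a shift of -8.0 kcal/mol. In this class, with 54 steps counted, the median shift is -7.9 kcal/mol, with eight of ten between -8.7 kcal/mol and -6.6 kcal/mol; this step is among those counted and lies inside that span. For a further step of this class, take 7.9 kcal/mol off the value at B3LYP-D3(BJ)/def2-SVP, and the result estimates that step's reaction energy at ωB97M-V/def2-TZVP, usually to within 1.3 kcal/mol (how far that span reaches from its median); what the margin covers is the shift's spread among the counted steps, not the error of either level. For this step the rule yields -18.9 kcal/mol less 7.9 kcal/mol, that is -26.8 kcal/mol, where ωB97M-V/def2-TZVP gives -26.9 kcal/mol, a gap of 0.1 kcal/mol, inside the margin; if the 7.9 kcal/mol is left out, the gap comes to 8.0 kcal/mol.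

How often such an estimate holds was counted on some computed cases of the class; for further cases it may hold less often.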